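How high is the barrier of the step `C[C:8]1=[N+:4]([O-:9])CCC1.CO[C:6](C)=[CH2:1]>>CO[C@:6]1(C)[C@:8]2(C)CCC[N:4]2[O:9][CH2:1]1`, and how does that number depend on the way it is counted?

C8 carries a methyl group and sits in the ring next to N4, which bears the formal positive charge and holds O9 with its formal negative charge. C6 carries a methoxy group and a methyl group, and its double bond runs to the terminal methylene carbon C1. The step drawn here, read from left to right, is a 1,3-dipolar cycloaddition of a nitrone to an alkene. C8-C6 forms and O9-C1 forms, while C8-N4 drops to a single bond and C6-C1 drops to a single bond. The transition state treated here is the exo one, and its reacting atoms form a ring of five atoms. Endo and exo go by the alkene's methyl group here, and not by its ether group.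

The forecaster reasoned that C8 and C6 would become two adjacent quaternary carbons. The forecaster judged this pairing electronically less favourable than the alternative one. From these two points one would expect a barrier above that of an addition to a less substituted alkene. The forecaster reasoned that trading two pi systems for two new sigma bonds should carry the step downhill. The two quaternary carbons and the lost conjugation of the enol ether should temper that gain.

Now the energies. Unless something else is named, barriers are counted from the separated molecules and given in electronic energy, in the gas phase, at ωB97M-V/def2-TZVP//B3LYP-D3(BJ)/def2-SVP. The calculation gives a barrier that comes to 23.8 kcal/mol above the separated molecules, in electronic energy at ωB97M-V/def2-TZVP//B3LYP-D3(BJ)/def2-SVP in the gas phase. The blind forecast of 19.0 kcal/mol for the barrier in electronic energy above the separated molecules at ωB97M-V/def2-TZVP//B3LYP-D3(BJ)/def2-SVP in the gas phase turned out 4.8 kcal/mol too low.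

The reactant end of the path is a second starting point, the complex of the two partners. Counted from it, the step has a barrier that comes to 26.1 kcal/mol above the complex of the two partners, in electronic energy at ωB97M-V/def2-TZVP//B3LYP-D3(BJ)/def2-SVP in the gas phase. The level used for the geometries also gives the distance between the two zeros. Counted from the complex of the two partners the barrier in electronic energy at B3LYP-D3(BJ)/def2-SVP in the gas phase is 5.2 kcal/mol higher than counted from the separated molecules. One caution: in a basis of this size each partner borrows the other's basis functions once the two are close, which lowers the complex and the transition state by a few kcal/mol against the separated molecules (basis-set superposition).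

The level of theory is the next thing to vary. Keeping the structures of the saddle point and of the minima on both sides as B3LYP-D3(BJ)/def2-SVP gave them, the barrier in electronic energy above the separated molecules in the gas phase is 18.3 kcal/mol at B3LYP-D3(BJ)/def2-SVP, 18.5 kcal/mol at B3LYP-D3(BJ)/6-31G(d), 24.0 kcal/mol at PBE0-D3(BJ)/def2-TZVP, 20.5 kcal/mol at ωB97X-D/def2-SVP and 23.8 kcal/mol at ωB97M-V/def2-TZVP. Taken one at a time, the shifts come next. First, with B3LYP-D3(BJ)/def2-SVP as the reference, PBE0-D3(BJ)/def2-TZVP//B3LYP-D3(BJ)/def2-SVP gives a barrier, counted from the separated molecules, that is 5.7 kcal/mol higher, in electronic energy in the gas phase. Second, with B3LYP-D3(BJ)/def2-SVP as the reference, ωB97X-D/def2-SVP//B3LYP-D3(BJ)/def2-SVP gives a barrier, counted from the separated molecules, that is 2.2 kcal/mol higher, in electronic energy in the gas phase. Third, with B3LYP-D3(BJ)/def2-SVP as the reference, B3LYP-D3(BJ)/6-31G(d)//B3LYP-D3(BJ)/def2-SVP moves the barrier, counted from the separated molecules, by no more than 0.2 kcal/mol, in electronic energy in the gas phase: the two values count as about the same.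

The medium comes last, with two continuum models for each of two solvents. The barrier, counted from the separated molecules, rises by 2.6 kcal/mol on the way from the gas phase into a conductor-like polarizable continuum model of toluene, at B3LYP-D3(BJ)/def2-SVP, in electronic energy, and the barrier, counted from the separated molecules, rises by 3.3 kcal/mol on the way from the gas phase into the SMD (solvation model based on density) continuum model of toluene, at B3LYP-D3(BJ)/def2-SVP, in electronic energy. The barrier, counted from the separated molecules, rises by 4.9 kcal/mol on the way from the gas phase into a conductor-like polarizable continuum model of acetonitrile, at B3LYP-D3(BJ)/def2-SVP, in electronic energy, and the barrier, counted from the separated molecules, rises by 4.9 kcal/mol on the way from the gas phase into the SMD (solvation model based on density) continuum model of acetonitrile, at B3LYP-D3(BJ)/def2-SVP, in electronic energy.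

What remains is where the step leads. The path closes with a reaction energy of -16.8 kcal/mol between the minima at the two ends of the path, in electronic energy at ωB97M-V/def2-TZVP//B3LYP-D3(BJ)/def2-SVP in the gas phase. The same two ends show a reaction energy of -9.4 kcal/mol between the minima at the two ends of the path, in electronic energy at B3LYP-D3(BJ)/def2-SVP in the gas phase. The two sides, taken apart, have a reaction energy of -20.3 kcal/mol between the separate, relaxed molecules of the two sides, in electronic energy at ωB97M-V/def2-TZVP//B3LYP-D3(BJ)/def2-SVP in the gas phase. The blind forecast of -28.0 kcal/mol for the reaction energy in electronic energy between the separate, relaxed molecules of the two sides at ωB97M-V/def2-TZVP//B3LYP-D3(BJ)/def2-SVP in the gas phase turned out 7.7 kcal/mol too low.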